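What sits on the reacting atoms in `C1CC([C:6]#[N+:5][N-:9][CH:4]=[CH2:2])C1>>C1CC([C:6]2=[N:5][N:9]=[CH:4][CH2:2]2)C1`? A cyclobutyl group sits on C6. A vinyl group sits on N9: C4 bears one hydrogen and C2 is a terminal methylene. The step drawn here, read from left to right, is a 1,5-electrocyclisation of an N-vinyl nitrile imine.

What is the reactant? `[CH2:2]=[CH:4][N-:9][N+:5]#[C:6]C1CCC1` is an open chain of five heavy atoms, running C6, N5, N9, C4, C2, with the cyclobutyl group as its one substituent. C6 has two neighbours, N5 and the cyclobutyl carbon, and a triple bond joins it to N5. N5 carries the formal positive charge. N9 carries the formal negative charge and stands between N5 and C4, with a single bond to each. C4 and C2 share a double bond. The four-membered carbon ring hangs on C6 by a single bond, and none of its own bonds changes.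

Which bonds change? C6 and C2, the two ends of the chain, have no bond between them in the reactant. C6-C2 forms, so a ring closes, and no bond breaks. C6-N5 drops to a double bond. N9-C4 rises to a double bond. C4-C2 drops to a single bond.

What is new in the product? `[CH:4]1=[N:9][N:5]=[C:6](C2CCC2)[CH2:2]1` holds a five-membered ring with two adjacent nitrogens and no formal charges. C2 is now a ring methylene, C6 has three neighbours and still bears the cyclobutyl group, and C4 still bears its one hydrogen.

Both barriers are electronic energies in the gas phase, counted from the reactant at its lowest located minimum, on geometries from B3LYP-D3(BJ)/def2-SVP. This step's barrier reads 17.7 kcal/mol at B3LYP-D3(BJ)/def2-SVP and 14.2 kcal/mol at ωB97M-V/def2-TZVP, a move by -3.5 kcal/mol. Among the 100 steps of its class computed alike the median move is -3.4 kcal/mol; between -4.6 kcal/mol and -2.9 kcal/mol lie eight of ten: this step lies inside that span. What to allow for on a next step of this class computed alike: 1.2 kcal/mol around the barrier at B3LYP-D3(BJ)/def2-SVP with the class's median added, as in eight of ten or more of these steps. This step's own sum, 14.3 kcal/mol, misses its barrier at ωB97M-V/def2-TZVP by 0.1 kcal/mol: within the allowance; with nothing added the two barriers lie 3.5 kcal/mol apart; this step is one of the 100 steps counted.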